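Look at what surrounds the reacting atoms in this reaction: `O=[N+](c1cccc([C@H]([C:3](=[CH2:1])C(Oc2c(C(OC)=O)cccc2)=O)O)c1)[O-].C[CH:2]C>>[C@@H]([C:3]([CH2:1][CH:2](C)C)C(Oc1ccccc1C(=O)OC)=O)(O)c1cc([N+]([O-])=O)ccc1`. What sits on C1? Two hydrogens, and nothing else besides its link to C3: this carbon is the methylene end of the alkene. C3 is a busier atom. It carries the carbonyl carbon of an ester, whose single-bonded oxygen joins a benzene ring with a methyl ester group on the neighbouring ring carbon. C3 also carries a carbon bearing a hydroxyl group, a hydrogen and a benzene ring with a nitro group. And the attacking atom? C2 is the radical carbon of the isopropyl radical, with two methyl groups and one hydrogen on it.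

Which bonds change? One bond forms, C1-C2, and C1-C3 becomes a single bond. In the product, the radical carbon is C3. The change drawn is an attack of a carbon radical at the methylene end of an alkene that bears a carbonyl group.

How far apart are C1 and C2 at the transition state, and how far has C1-C3 stretched? The transition state has C1-C2 measuring 2.39 Å at the saddle and a C1-C3 distance of 1.35 Å in the transition state. Now set the other two pictures beside it. The reactant has C1-C3 of length 1.33 Å at the path's reactant end. The product has a C1-C2 distance of 1.55 Å in the path's last minimum and a C1-C3 distance of 1.49 Å at the product end of the path.

How high is the climb? For the energies, gas-phase electronic energy is meant, counted from the complex of both partners. A neural network potential named OrbMol v2 supplied both geometries and energies. The addition has a barrier of 1.1 kcal/mol. And where does the step finish? The computation finds a reaction energy that comes to -29.3 kcal/mol between the path's two minima. The barrier counts from a single conformer and arrangement of the partners, and a lower one is not ruled out. The potential was built to copy ωB97M-V in def2-TZVPD.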